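`COC/[CH:5]=[S+:1]/[O-:4].CC(=O)[C:8]#[CH:7]`

Let us start with what is drawn on the board. C5 carries a methoxymethyl group and one hydrogen, and its neighbour S1 carries O4, with formal charges on S1 and O4. Across from them, C7 is the bare alkyne end with its hydrogen, and C8 carries an acetyl group. We write the whole step out: `COC/[CH:5]=[S+:1]/[O-:4].CC(=O)[C:8]#[CH:7]>>COC[C@H:5]1[S:1][O:4][CH:7]=[C:8]1C(C)=O`. The step drawn here, read from left to right, is a 1,3-dipolar cycloaddition of a sulfine (a thiocarbonyl oxide) to an alkyne. Reading the drawing, two bonds form, C5-C8 and O4-C7, and C5-S1 drops to a single bond. The triple bond C8-C7 is drawn as a double bond on the right. In the product we count a ring of five atoms, and the formal charges are gone.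

What height might we put on this from the structures alone? The forecaster reasoned that the oxygen end of the sulfine should be a weak bond-former. It reasoned that an alkyne should be a less willing partner than a comparable alkene. Against that, the acetyl group should lower the acceptor orbital of the alkyne, and the methoxymethyl group should donate weakly. The forecaster judged these effects against one another to reach its barrier. For the overall energy, the forecaster reasoned that two pi bonds should give way to two sigma bonds and a carbon-carbon double bond conjugated to the carbonyl. It thought that neutralising the dipole should add to the release of energy. The weak sulfur-oxygen bond in the ring should temper that release.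

We need a convention before any number: unless something else is named, an energy here is an electronic energy at ωB97M-V/def2-TZVP on geometries from B3LYP-D3(BJ)/def2-SVP in the gas phase, and a barrier is counted from the separated molecules. For this step the calculation finds a barrier in electronic energy above the separated molecules at ωB97M-V/def2-TZVP//B3LYP-D3(BJ)/def2-SVP in the gas phase that comes to 14.8 kcal/mol. The blind forecast of 17.0 kcal/mol for the barrier in electronic energy above the separated molecules at ωB97M-V/def2-TZVP//B3LYP-D3(BJ)/def2-SVP in the gas phase lies 2.2 kcal/mol over the calculated value.

Now we go through the other kinds of energy. With zero-point energy included, we write a barrier in electronic energy with zero-point energy above the separated molecules at ωB97M-V/def2-TZVP//B3LYP-D3(BJ)/def2-SVP in the gas phase that comes to 16.0 kcal/mol. Next on the board stands a barrier in enthalpy above the separated molecules at ωB97M-V/def2-TZVP//B3LYP-D3(BJ)/def2-SVP in the gas phase that comes to 15.4 kcal/mol. Turning to free energy, we have a barrier in free energy (harmonic, 1 atm) above the separated molecules at ωB97M-V/def2-TZVP//B3LYP-D3(BJ)/def2-SVP in the gas phase that comes to 29.1 kcal/mol. The treatment of low modes after Grimme places each vibration's entropy between that of a harmonic oscillator and that of a free rotor, the softer the vibration the closer to the rotor, while zero-point energy and enthalpy stay harmonic. With that treatment the calculation has a barrier in free energy (low modes after Grimme, 1 atm) above the separated molecules at ωB97M-V/def2-TZVP//B3LYP-D3(BJ)/def2-SVP in the gas phase that comes to 29.7 kcal/mol. A change of standard state brings us to a barrier in free energy (harmonic, 1 M) above the separated molecules at ωB97M-V/def2-TZVP//B3LYP-D3(BJ)/def2-SVP in the gas phase that comes to 27.2 kcal/mol. Grimme's low modes in that standard state give a barrier in free energy (low modes after Grimme, 1 M) above the separated molecules at ωB97M-V/def2-TZVP//B3LYP-D3(BJ)/def2-SVP in the gas phase that comes to 27.8 kcal/mol.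

Where does the step lead? The path ends with a reaction energy in electronic energy between the minima at the two ends of the path at ωB97M-V/def2-TZVP//B3LYP-D3(BJ)/def2-SVP in the gas phase that comes to -55.3 kcal/mol. Beside it stands a reaction energy in electronic energy between the minima at the two ends of the path at B3LYP-D3(BJ)/def2-SVP in the gas phase that comes to -65.1 kcal/mol. We also have a reaction energy in electronic energy between the separate, relaxed molecules of the two sides at ωB97M-V/def2-TZVP//B3LYP-D3(BJ)/def2-SVP in the gas phase that comes to -61.3 kcal/mol. The blind forecast of -40.0 kcal/mol for the reaction energy in electronic energy between the separate, relaxed molecules of the two sides at ωB97M-V/def2-TZVP//B3LYP-D3(BJ)/def2-SVP in the gas phase lies 21.3 kcal/mol over the calculated value.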